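`O=[C:1]=[CH:6]F.C[CH:8]=[O:4]>>C[C@H:8]1[C@@H:6](F)[C:1](=O)[O:4]1`

`O=[C:1]=[CH:6]F.FC(F)(F)[CH:8]=[O:4]>>O=[C:1]1[C@@H:6](F)[C@@H:8](C(F)(F)F)[O:4]1`

As drawn, from left to right, either reaction is a [2+2] cycloaddition of a ketene with a carbonyl compound to a beta-lactone.

The single change between the two structures: the group on C8 is a methyl group in the methyl member and a trifluoromethyl group in the trifluoromethyl member. C8 is a reacting atom, so the changed group sits directly on an atom that gains a bond. The carbonyl partner is acetaldehyde in the methyl member and trifluoroacetaldehyde in the trifluoromethyl member; its C8 carries one hydrogen and is double-bonded to O4. The other molecule is fluoroketene in both members: C1 is the central ketene carbon, double-bonded to its own oxygen and to C6, and C6 carries one fluorine and one hydrogen. In both members, C6-C8 forms and joins the fluorine-bearing carbon to the aldehyde carbon, and C1-O4 forms and joins the central ketene carbon to the aldehyde oxygen. C6-C1 drops to a single bond, and C8-O4 drops to a single bond. Each product is a beta-lactone, a four-membered ring of three carbons and one oxygen. In that ring, C1 keeps its carbonyl oxygen, C6 bears the fluorine, and C8, bonded to O4, bears the changed group.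

A barrier means, for both members, the height above the separated molecules; which barrier is the lower is said only for gaps over 1.0 kcal/mol; no structure is optimised anew for the other kind of energy: geometries and harmonic frequencies are those of B3LYP-D3(BJ)/def2-SVP; the level and the medium stay the same throughout: B3LYP-D3(BJ)/def2-SVP, in the gas phase; the free energies are for 298.15 K, each molecule taken as an ideal gas at 1 atm; two freely moving molecules have become one body at the saddle point, which trades translation and rotation for vibration, and the free energy counts this trade where the electronic energy does not.

In electronic energy the barrier is 9.1 kcal/mol for the methyl member and 8.1 kcal/mol for the trifluoromethyl member; at 1.0 kcal/mol apart the two are too close to call.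

For the methyl member the barrier in free energy is 23.3 kcal/mol, for the trifluoromethyl member it is 22.2 kcal/mol; the gap is 1.1 kcal/mol, and the lower barrier is the trifluoromethyl member's.

The methyl member's barrier moves by +14.2 kcal/mol from electronic energy to free energy, the trifluoromethyl member's by +14.1 kcal/mol: the gap (the trifluoromethyl member's barrier less the methyl member's) goes from -1.0 kcal/mol to -1.1 kcal/mol and so moves by 0.1 kcal/mol.

Across 461 counted pairs of 357 reactions in this class, the sizes of the moves have these medians: 14.1 kcal/mol for a barrier, 0.3 kcal/mol for a gap; for eight of ten gaps the move is 0.8 kcal/mol or less; of the 338 pairs whose gap is called in electronic energy, the order in free energy is the same in 325, the reverse in none and too close to call in 13; this pair is one of those counted.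

With a further pair of the class in view, carry the gap over from electronic energy to free energy unchanged and allow 0.8 kcal/mol, which covers eight cases of ten; a barrier by itself moves by 14.1 kcal/mol in the median, at least twice as far as a gap (0.3 kcal/mol); how true the harmonic treatment is lies outside these numbers.

The gap of this pair moves by 0.1 kcal/mol, which lies within the 0.8 kcal/mol that covers eight cases of ten; in electronic energy the two are too close to call; in free energy the trifluoromethyl member has the lower barrier.

How often such an estimate holds was counted on some computed cases of the class; for further cases it may hold less often.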